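What sits on the reacting atoms? In `C=[C:2](C)[CH:1]=O` the formyl carbon C1 is bonded to C2, and C2 also bears a methyl group and a double bond to a methylene end. In `C[CH:8]=[CH2:3]` the terminal methylene carbon C3 is doubly bonded to C8, which bears a methyl group.

Which bonds change? In the product `C=[C:2](C)[C@@H:8](C)[CH2:3][CH:1]=O` the formyl carbon is attached to C3, and C2 is attached to C8. C2-C8 forms, C1-C3 forms and C2-C1 breaks, while C8-C3 drops to a single bond. The methylene double bond on C2 is drawn the same on both sides. The four reacting atoms make a ring of four atoms at the transition state.

What would one expect from the structures alone? The forecaster reasoned that a four-centre exchange of this kind should be costly, since a strong single bond would have to be stretched and the conjugation between carbonyl group and alkene would be given up. It thought that the carbonyl group on C1 and the methylene group on C2 could offer only partial relief. The forecaster judged the formyl carbon to be the mobile terminus and C3 to be the open, terminal carbon, so that C1-C3 should be the further developed of the two new bonds. It expected C2-C8 to be the longer of the two, since that bond would join two substituted carbons.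

The RGD1 data set reports no path followed from this saddle point at a DFT level; it assigned the saddle point to this reaction with a trained classifier. The saddle point and the energies are the set's: electronic energies at B3LYP-D3/TZVP in the gas phase, each side as the set optimised it, each molecule on its own. Ours, at B3LYP-D3(BJ)/def2-SVP on the set's geometries, are the bond orders (Wiberg, IAO basis) and the IAO charges.

How long are the three bonds at the saddle point? The optimised structure has lengths of 2.11 Å for C2-C8 and 1.65 Å for C1-C3 and 1.72 Å for C2-C1 at the transition state. For the bond to the formyl carbon, the forecast of 2.15 Å for C1-C3 was 0.50 Å too long. The forecast of 2.45 Å for C2-C8 was 0.34 Å too long.

How far has each bond come? By bond order, C1-C3 stands at 77% of its change in bond order, and C2-C8 stands at 34% of its change in bond order. Of the breaking bond, C2-C1 stands at 34% of its change in bond order. As to the two new bonds, the blind forecast that C1-C3 would be further along than C2-C8 at the transition state holds: at the transition state, C2-C8 is less advanced than C1-C3.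

Which side does the saddle point look like? The three forming and breaking bonds have made 48% of their change in bond order on average at the transition state, and this is a central transition state.

How high is the barrier? The calculation finds a 64.3 kcal/mol barrier above the separate reactants. On this height, the blind forecast of 48.0 kcal/mol for the barrier was 16.3 kcal/mol too low.

How do the two sides compare? The step comes with a -16.9 kcal/mol reaction energy. The way back meets a reverse barrier of 81.2 kcal/mol above the product.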